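At the reactant end of the path, before any bond has started to change, there are two separate molecules: `FC(F)(F)[C:4]#[N+:2][O-:7]` and `c1coc([CH:3]=[O:6])n1`. One is a nitrile oxide. C4 is drawn with a triple bond to N2, N2 carries a formal plus charge, and N2 is singly bonded to O7, which carries a formal minus charge. The remaining bond of C4 goes to a trifluoromethyl group. The other molecule is an aldehyde. C3 is doubly bonded to O6 and bears one hydrogen and an oxazole ring, attached through the ring carbon that stands between the ring oxygen and the ring nitrogen. The whole change is drawn as `FC(F)(F)[C:4]#[N+:2][O-:7].c1coc([CH:3]=[O:6])n1>>FC(F)(F)[C:4]1=[N:2][O:7][C@@H:3](c2ncco2)[O:6]1`.

The step drawn here, read from left to right, is a 1,3-dipolar cycloaddition of a nitrile oxide to a carbonyl group.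

Each end of the nitrile oxide must find an end of the carbonyl group. C4-O6 is one new bond, joining the nitrile carbon to the carbonyl oxygen. O7-C3 is the other new bond, joining the oxide oxygen to the carbonyl carbon. C4-N2 drops to a double bond. O6-C3 drops to a single bond. O7-N2 is drawn as a single bond on both sides of the arrow, and the formal charges on N2 and O7 are absent from the product. No atom leaves: everything in the two reactants ends up in the one product.

Reading around the product, C4 is joined to N2, N2 to O7, O7 to C3, C3 to O6, and O6 back to C4, so a ring closes. The trifluoromethyl group stays on C4, which now carries N2 and O6 as its other neighbours. The hydrogen and the oxazole ring stay on C3, which now bears four different neighbours and is drawn with one configuration. The oxazole ring itself is drawn the same on both sides of the arrow, and its ring nitrogen and ring oxygen stand right next to the carbon that holds C3. At the saddle point the reacting atoms C4, N2, O7, C3 and O6 form a ring of five atoms.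

A bond's progress is the share made of its change in Wiberg bond order from end to end of the path; the energies, electronic, in the gas phase, at B3LYP-D3(BJ)/def2-SVP, count from the complex of the two partners. The step has a barrier of 17.6 kcal/mol and a reaction energy of -23.4 kcal/mol. The saddle point has C4-O6 at 1.87 Å (bond order 0.37) and O7-C3 at 2.32 Å (bond order 0.23). On the mean the two forming bonds have come 29% of their way at the saddle point; the 56 steps of its class computed alike show a median of 30%, eight of ten between 27% and 31%: this step lies inside that span. Halved at the median of their reaction energies, -28.4 kcal/mol, these steps show a median of 29% at the saddle points of the more downhill half and of 31% in the other half: in this class the bonds have come less far at the saddle points of the more downhill steps; this step is of the less downhill half. Beside two other classes computed alike, from the most downhill on, each with its median reaction energy and the median of how far the bonds have come at its saddle points: a 1,3-dipolar cycloaddition of an azomethine ylide to an alkene, 259 steps: -43.0 kcal/mol, 27%; this step's class, 56 steps: -28.4 kcal/mol, 30%; a retro-Diels-Alder loss of an alkyne from a 7-oxanorbornadiene to a furan, 198 steps: +11.1 kcal/mol, 60%. Within 3 points of the median of this step's class: there lie eight of ten or more of its steps, and so much a next step of the class has to allow for; less far the more downhill that next step is. B3LYP-D3(BJ)/def2-SVP puts this step's reaction energy too high: on the same geometries ωB97M-V/def2-TZVP gives -35.1 kcal/mol. At ωB97M-V/def2-TZVP the median reaction energy for this step's class would be about -38 kcal/mol in place of -28.4 kcal/mol. At ωB97M-V/def2-TZVP the median reaction energy for the 1,3-dipolar cycloaddition of an azomethine ylide to an alkene would be about -52 kcal/mol in place of -43.0 kcal/mol.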